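`N#Cc1ccc([N:6]=[N+:8]=[N-:1])cc1.C[C:3]1=[CH:5]C1>>C[C@@:3]12C[C@@H:5]1[N:6](c1ccc(C#N)cc1)[N:8]=[N:1]2`

`CC[N:6]=[N+:8]=[N-:1].C[C:3]1=[CH:5]C1>>CC[N:6]1[N:8]=[N:1][C@:3]2(C)C[C@H:5]12`

Each of the two reactions drawn here, read from left to right, is a 1,3-dipolar cycloaddition of an azide to an alkene.

The alkene stays the same in the 4-cyanophenyl member and the ethyl member: a cyclopropene, a three-membered carbon ring whose double bond C5-C3 joins C3, which carries a methyl group, to C5, which carries a hydrogen. The third ring atom is a methylene carbon. The azide unit also stays the same, a chain of three nitrogens running from N6 through the central N8 to the terminal N1, drawn with a positive formal charge on N8 and a negative one on N1. Each member forms two bonds, N6-C5 and N1-C3. No bond breaks in the drawing. C5-C3 drops to a single bond and remains in the three-membered ring, N6-N8 drops to a single bond, and N8-N1 is drawn as a double bond on both sides of the arrow. The one group that differs is the substituent on N6: a phenyl ring with a cyano group para to the point of attachment in the 4-cyanophenyl member, and a two-carbon chain in the ethyl member. This group sits directly on N6, an end of the new bond N6-C5. Each product is a bicycle, a five-membered ring of N6, N8, N1, C3 and C5 fused along C5-C3 to the three-membered ring, with the methyl group on C3 and the varied group on N6.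

The barriers are given in electronic energy, all of them at B3LYP-D3(BJ)/def2-SVP; a gap is called only where it is larger than 1.0 kcal/mol; both media use one set of geometries, optimised in the gas phase; the two barriers have the same kind of zero: the separated molecules.

In the gas phase, the 4-cyanophenyl member has a barrier of 9.4 kcal/mol and the ethyl member one of 10.5 kcal/mol; the 4-cyanophenyl member's is the lower by 1.1 kcal/mol.

The 4-cyanophenyl member's barrier stands at 10.0 kcal/mol and the ethyl member's at 11.2 kcal/mol in a conductor-like polarizable continuum model of toluene; the 4-cyanophenyl member's is the lower by 1.2 kcal/mol.

The change from the gas phase to the conductor-like model of toluene moves the 4-cyanophenyl member's barrier by +0.6 kcal/mol and the ethyl member's by +0.7 kcal/mol; the gap, the ethyl member's barrier less the 4-cyanophenyl member's, goes from +1.1 kcal/mol to +1.2 kcal/mol: a move of 0.1 kcal/mol.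

Among 490 counted pairs that 505 reactions of the class form, a single barrier moves by a median of 0.8 kcal/mol, the gap of a pair by a median of 0.3 kcal/mol, signs left aside; eight of ten gaps stay within 0.6 kcal/mol; among the 278 pairs with a called gap in the gas phase the order is the same in the conductor-like model of toluene for 253, the other way round for none and too close to call for 25; this pair is among those counted.

If a further pair of this class is in question, what the gap is in the gas phase serves as the estimate in the conductor-like model of toluene, and eight of ten stay within 0.6 kcal/mol of that; a barrier by itself moves by 0.8 kcal/mol in the median, at least twice as far as a gap (0.3 kcal/mol); what is counted is what the change of medium does to a pair's gap, not the error of the continuum model.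

The gap of this pair moves by 0.1 kcal/mol, which lies within the 0.6 kcal/mol that covers eight cases of ten; and the order stands: the lower barrier is the 4-cyanophenyl member's in the gas phase and in the conductor-like model of toluene.

How often such an estimate holds was counted on some computed cases of the class; for further cases it may hold less often.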